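The bonds to be made and broken show in `C[C:5](N)(N[CH:7]=[O:2])[CH:9]=O>>C[C:5]1(N)N[CH:7]1[O:2][CH:9]=O`: C5-C7 forms, C9-O2 forms and C5-C9 breaks. What changes in this step is this: a carbon-carbon bond forms, a carbon-oxygen bond forms, a carbon-carbon bond breaks and a carbon-oxygen double bond becomes a single bond; the class of this step holds steps that start from one molecule, taken from two public data sets and computed anew, that share one pattern of such changes with it. In the steps of one class the same bonds change and the same ones share an atom; the members have at most 10 non-hydrogen atoms.

The starting material is a single open-chain molecule built around C5, a carbon with four different groups on it: a methyl group, a free amino group, an aldehyde group whose carbon is C9, and the nitrogen of a formamide. The formamide carbon is C7, which carries one hydrogen and the double bond to O2, and it is joined to C5 through that amide nitrogen. C9 carries one hydrogen and its own carbonyl oxygen, and O2 is linked to it through C7, the nitrogen and C5. In the step, C7-O2 drops to a single bond, and O2 becomes the link between C7 and C9. New in the product is a three-membered ring, an aziridine made of C5, C7 and the amide nitrogen. Outside the ring, C5 now bears the methyl group and the amino group, and C7 bears its hydrogen and O2. C9 is now the carbon of a formate ester.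

Barriers from the minimum at the reactant end of the path, in electronic energy, in the gas phase, on geometries optimised at B3LYP-D3(BJ)/def2-SVP. 87.9 kcal/mol at B3LYP/def2-SVP, 88.0 kcal/mol at B3LYP-D3(BJ)/def2-SVP: this step's barrier moves by +0.1 kcal/mol between the two. The 119 steps of its class computed alike show -0.1 kcal/mol in the median for that change, eight of ten between -1.0 kcal/mol and +0.4 kcal/mol: this step lies inside that span. The class's median move is small, -0.1 kcal/mol, so it is the allowance that counts; the barrier at B3LYP-D3(BJ)/def2-SVP of a next step computed alike is estimated by its barrier at B3LYP/def2-SVP with the class's median added, give or take 0.9 kcal/mol: it held in eight of ten or more of these steps. Two distances for this step: 0.1 kcal/mol between its barriers at B3LYP/def2-SVP and at B3LYP-D3(BJ)/def2-SVP as they stand, 0.2 kcal/mol once the median is added (87.8 kcal/mol): the latter is within the allowance; on this step the median added makes the miss larger, not smaller. This step is itself among the 119 steps counted.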